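Study notes on one step, starting from what the forecaster had in front of it: the drawn structures, the list of bonds that change, the level, the medium and the question asked. It had no number from the calculation, so no length, no charge and no energy.

The step as drawn: `CC(C)/[CH:3]=[S+:7]/[O-:1].CC[C:9]#[CH:8]>>CC[C:9]1=[CH:8][O:1][S:7][C@H:3]1C(C)C`. The step drawn here, read from left to right, is a 1,3-dipolar cycloaddition of a sulfine (a thiocarbonyl oxide) to an alkyne. Partner A is `CC(C)/[CH:3]=[S+:7]/[O-:1]`, which bears O1, C3 and S7, and partner B is `[CH:8]#[C:9]CC`, which bears C8 and C9.

C3 carries the isopropyl group and a double bond to S7, and S7 carries O1. O1 bears the formal negative charge and S7 the formal positive one. On the other side, C8 is the terminal alkyne carbon with its hydrogen, and C9 is the internal one with the ethyl group. C3-C9 and O1-C8 are the two new bonds, and they close a five-membered ring of C3, S7, O1, C8 and C9. C3-S7 drops to a single bond, C9-C8 goes from a triple to a double bond, and C3 becomes a stereocentre.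

Reading only that, the forecaster reasoned that an alkyne with just an ethyl group would offer no strong bias to lower the barrier. It thought the bending of the alkyne out of linearity would add to the cost. The forecaster reasoned that C3 would be the more nucleophilic end of partner A and that O1 would be the weaker one. It concluded that C3-C9 should be the shorter of the two forming bonds at the transition state. The forecaster argued that a strongly exothermic closure should keep the transition state from being late, and it concluded that the saddle point would be central.

On to the calculation. For the overall course of the reaction, the path has a single stage, and along the path C3-C9 and O1-C8 change together.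

The optimised saddle point has C3-C9 measuring 2.26 Å at the transition state. The forecast of 2.18 Å for C3-C9 was 0.08 Å too short, which counts as a hit. On the oxygen side the same structure has O1-C8 measuring 2.11 Å. The forecast of 2.28 Å for O1-C8 was 0.17 Å too long. The guess that C3-C9 would be the shorter of the two forming bonds does not hold: O1-C8 is the shorter at the saddle point. For scale, the closed ring has C3-C9 measuring 1.52 Å at the product end of the path and O1-C8 measuring 1.36 Å.

Next, how far the bonding has come, and here the charges are IAO charges and the bond orders are of Wiberg's kind, in the IAO basis, at B3LYP-D3(BJ)/def2-SVP. The saddle point carries a bond order of 0.33 for C3-C9 at the transition state and a bond order of 0.32 for O1-C8. The three remaining bonds on the list stand at a bond order of 1.34 for C3-S7, a bond order of 2.48 for C9-C8 and a bond order of 1.15 for S7-O1. C3-C9 has covered 33% of the way to its product bond order, and O1-C8 has covered 28% of the way to its product bond order. The two forming bonds have made 31% of their change in bond order on average. The blind forecast that the transition state would be central does not hold: the saddle point is early.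

Between the partners at the saddle point, partner A has taken up 0.04 e of charge at the transition state, and partner B has given up 0.04 e of charge at the transition state. On the frontier orbitals, the gap from the HOMO of partner B to the LUMO of partner A at B3LYP-D3(BJ)/def2-SVP, 5.4 eV, is smaller than the gap from the HOMO of partner A to the LUMO of partner B at B3LYP-D3(BJ)/def2-SVP, 7.7 eV.

Now the energies. Barriers are counted from the complex of the two partners; unless something else is named they are given in electronic energy, in the gas phase, at ωB97M-V/def2-TZVP//B3LYP-D3(BJ)/def2-SVP. Pulling the partners into their saddle-point shapes has a price: the electronic distortion energy of partner A at B3LYP-D3(BJ)/def2-SVP in the gas phase, 12.4 kcal/mol, is larger than that of partner B, 10.4 kcal/mol. Set against that stands an electronic interaction energy of -10.1 kcal/mol between the two distorted partners at the transition state at B3LYP-D3(BJ)/def2-SVP in the gas phase. For the whole step, the calculation has a reaction energy in electronic energy between the minima at the two ends of the path at ωB97M-V/def2-TZVP//B3LYP-D3(BJ)/def2-SVP in the gas phase that comes to -48.1 kcal/mol.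

Two continuum media are worth noting down. Going from the gas phase to the SMD (solvation model based on density) continuum model of acetonitrile at B3LYP-D3(BJ)/def2-SVP, in electronic energy, raises the barrier, counted from the separated molecules, by 2.6 kcal/mol. Going from the gas phase to the SMD (solvation model based on density) continuum model of toluene at B3LYP-D3(BJ)/def2-SVP, in electronic energy, raises the barrier, counted from the separated molecules, by 1.8 kcal/mol.

Last, the height of the barrier itself, method by method: with the saddle point and the minima on both sides kept as optimised at B3LYP-D3(BJ)/def2-SVP, the barrier in electronic energy above the complex of the two partners in the gas phase comes to 19.2 kcal/mol at B3LYP-D3(BJ)/def2-SVP, 24.5 kcal/mol at B3LYP-D3(BJ)/def2-TZVP, 18.4 kcal/mol at PBE0-D3(BJ)/def2-SVP, 23.4 kcal/mol at PBE0-D3(BJ)/def2-TZVP and 26.8 kcal/mol at ωB97M-V/def2-TZVP. The blind forecast of 23.0 kcal/mol for the barrier in electronic energy above the complex of the two partners at ωB97M-V/def2-TZVP//B3LYP-D3(BJ)/def2-SVP in the gas phase was 3.8 kcal/mol too low.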